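In the acyl azide `[N-:3]=[N+:1]=[N:2][C:5](=O)[C:4]1(c2ccoc2)CC1`, C5 is a carbonyl carbon: it bears the carbonyl oxygen, N2 of the azide chain, and C4. C4 stands next to that carbonyl carbon and carries no hydrogen. Its four neighbours are all carbon atoms: C5, two methylene carbons of a cyclopropane ring, and a carbon of a furan ring. The cyclopropane ring holds three carbon atoms, and the furan ring holds four carbon atoms and one oxygen atom. The furan ring is attached through a carbon that has no bond to the ring oxygen. The azide chain runs from N2 through N1 to N3, drawn with two double bonds, a formal positive charge on N1 and a formal negative charge on N3. With its reacting atoms labelled, the step is `O=[C:5]([N:2]=[N+:1]=[N-:3])[C:4]1(c2ccoc2)CC1>>[N:3]#[N:1].O=[C:5]=[N:2][C:4]1(c2ccoc2)CC1`. As drawn, from left to right, this step is a Curtius rearrangement.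

One molecule enters and two leave: the isocyanate `O=[C:5]=[N:2][C:4]1(c2ccoc2)CC1` and dinitrogen `[N:3]#[N:1]`. One bond forms, C4-N2, and two bonds break, C4-C5 and N2-N1. In terms of atoms, C4 parts from C5 and binds N2, taking its cyclopropane ring and its furan ring with it. C5-N2, a single bond in the reactant, rises to a double bond. The carbonyl oxygen remains on C5, and C5 becomes the central carbon of the isocyanate group, with double bonds to oxygen and to N2. N1 and N3 leave as dinitrogen: N1-N3, drawn as a double bond in the azide chain, rises to a triple bond. Both products are drawn without formal charges. In the isocyanate, the neighbours of C4 are N2, the two methylene carbons and the furan carbon. Both rings are drawn alike on the two sides of the reaction.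

A bond's progress is the share made of its change in Wiberg bond order from end to end of the path; the energies, electronic, in the gas phase, at B3LYP-D3(BJ)/def2-SVP, count from the minimum at the reactant end of the path. 38.6 kcal/mol is the barrier, -44.1 kcal/mol the reaction energy. The saddle point in numbers: C4-N2 2.18 Å (bond order 0.15), C4-C5 1.58 Å (bond order 0.77) and N2-N1 1.77 Å (bond order 0.51). On the mean the three forming and breaking bonds have come 34% of their way at the saddle point; the 165 steps of its class computed alike show a median of 35%, eight of ten between 33% and 36%: this step lies at the lower edge of that span, within a point of its end. Cut in two at their median reaction energy, -47.7 kcal/mol, these steps stand so: the more downhill half has its saddle points at a median of 35%, the other half at 35%: within a point of each other: in this class the two halves do not part; this step is of the less downhill half. Taken class by class, 87 classes computed alike: the classes' saddle points lie at a median of 27% in the third with the most downhill median reaction energies (-107.9 kcal/mol to -31.5 kcal/mol), 39% in the middle third, 51% in the third at the uphill end (-9.5 kcal/mol to +39.7 kcal/mol); this step's class, at -47.7 kcal/mol, belongs to the first third; for related steps textbooks know this direction, the more downhill the earlier the saddle point, as the Hammond postulate. On a next step of this step's class allow for 2 points to either side of the class's median: eight of ten or more of its steps lie within that. With the geometries unchanged, a better level, ωB97M-V/def2-TZVP, gives this step a barrier of 30.9 kcal/mol and a reaction energy of -52.3 kcal/mol. At ωB97M-V/def2-TZVP the median reaction energy for this step's class would be about -56 kcal/mol in place of -47.7 kcal/mol.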